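The question is which bonds change in `C[C:8](C)=[S+:4][O-:2].C[C:1]#[C:7]c1ccc(C#N)cc1>>C[C:8]1(C)[S:4][O:2][C:1](C)=[C:7]1c1ccc(C#N)cc1`, what each reacting atom bears in the product, and how the computed barrier of this step stands at two kinds of calculation. In the left-hand molecule, C8 carries two methyl groups and is doubly bonded to S4, and S4 carries O2; the formal positive charge stands on S4 and the formal negative charge on O2. In the right-hand molecule, C1 and C7 are joined by a triple bond; C1 carries a methyl group, and C7 carries a phenyl ring with a cyano group in the para position. As drawn, from left to right, this step is a 1,3-dipolar cycloaddition of a sulfine (a thiocarbonyl oxide) to an alkyne. The reacting ends of the sulfine are C8 and O2, with S4 between them, and those of the alkyne are C7 and C1. C8 bonds to the carbon with the aryl ring and O2 bonds to the carbon with the methyl group, so two bonds form: C8-C7 and O2-C1. The C8-S4 bond drops to a single bond. The C7-C1 bond drops to a double bond. New in the product is a five-membered ring of C8, S4, O2, C1 and C7, drawn without formal charges. C8 now bears its two methyl groups, S4 and C7, while the double bond of the ring joins C1, bearing O2 and methyl, to C7, bearing the aryl ring.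
The geometries come from B3LYP-D3(BJ)/def2-SVP; the barriers, electronic energies in the gas phase, count from the complex of the two partners. From B3LYP/def2-SVP to B3LYP-D3(BJ)/def2-SVP this step's barrier goes from 24.7 kcal/mol to 22.9 kcal/mol: by -1.8 kcal/mol. Eight of ten of the 50 steps of its class computed alike show a move between -4.0 kcal/mol and -1.4 kcal/mol, with a median of -2.9 kcal/mol: this step lies inside that span. Take the barrier at B3LYP/def2-SVP of a next step computed alike and add the median of its class; the barrier at B3LYP-D3(BJ)/def2-SVP should lie within 1.5 kcal/mol of that: eight of ten or more of the counted steps lay inside. With nothing added this step's barrier at B3LYP/def2-SVP lies 1.8 kcal/mol from the one at B3LYP-D3(BJ)/def2-SVP; the class's median brings it to 21.8 kcal/mol, which is 1.1 kcal/mol off: within the allowance. This step is itself among the 50 steps counted.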